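`N(C1N[C@@H:3]([CH:7]2[CH2:2][CH2:4][CH2:6][CH2:5][CH2:1]2)C(N=1)=O)c1ccc(Cl)c(c1O)S(=O)(C(C)C)=O`

This molecule has a benzene ring and an imidazolone ring joined through an amine nitrogen, and a cyclohexane ring hangs from the imidazolone ring by the direct bond C3-C7: `N(C1N[C@@H:3]([CH:7]2[CH2:2][CH2:4][CH2:6][CH2:5][CH2:1]2)C(N=1)=O)c1ccc(Cl)c(c1O)S(=O)(C(C)C)=O`.

The coordinates and energies come from a neural network potential named OrbMol v2.

The benzene ring bears a hydroxyl group, a chlorine and an isopropyl sulfonyl group, and none of these belongs to the moving part. That part is the cyclohexane ring, C7-C1-C5-C6-C4-C2. C7 is its only substituted carbon, and C1 and C2 flank it; these two, like C5, C6 and C4, are plain ring methylene carbons. C3 sits in the imidazolone ring between the carbonyl carbon and a ring nitrogen, and it holds the whole cyclohexane ring through C7.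

The step is a cyclohexane ring passing out of its chair.

How does C3 stand on that chair, what shape does the ring reach at the end of the step, what happens to its pucker along the way, and how much energy does the trip take?

C3 on C7 is equatorial in the starting chair. From the chair the ring passes to a boat-like form. In the chair the total pucker of the ring is 0.57 Å, at the saddle point 0.58 Å, in the boat-like form 0.71 Å.

The measure is gas-phase electronic energy, from the starting form, except where stated.

The path out of the chair has a barrier of 11.1 kcal/mol in electronic energy.

The barrier is that of a single initial conformer.

The same step carries a barrier of 11.4 kcal/mol in free energy at 298 K, low modes after Grimme. The end lies 7.6 kcal/mol above the start in electronic energy. In free energy at 298 K, the end minus the start is 7.9 kcal/mol.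

The potential aims to copy ωB97M-V with def2-TZVPD.

The boat-like form faces a barrier of 3.5 kcal/mol in electronic energy for the way back.

Other ways out of this chair, and the other chair, were not computed.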